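Start with what the drawing shows. The reactant `C#Cc1[cH:6][cH:3][n:5][nH:1]1` is a five-membered ring holding two neighbouring nitrogens, N1 and N5, and three carbons. N1 carries a hydrogen. N5 carries none and is bonded to C3. C3 is a ring carbon with one hydrogen of its own, and next to it sits C6, which carries H6. On the other side of C6 stands the ring carbon that bears the ethynyl group, and that carbon is the one bonded to N1. With labels the step is `C#Cc1[cH:6][cH:3][n:5][nH:1]1>>C#CC1=[C+:6][CH2:3][N-:5][NH:1]1`.

Two bonds change as drawn. C6-H6 breaks and C3-H6 forms, so H6 moves from one ring carbon to its neighbour. C3 ends up with two hydrogens. C6 is left without a hydrogen and is drawn with a positive charge, while N5 is drawn with a negative charge. The three reacting atoms C3, C6 and H6 make up a three-membered ring at the transition state.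

What would one expect from this alone? The forecaster reasoned that H6 would have to cross between the two carbons in a bridging position, partly bonded to both. It reasoned that the product would give up the cyclic conjugation of the ring and would carry separated charges with nothing around to steady them. The ethynyl group and the neighbouring nitrogen were expected to give only slight relief. The forecaster concluded that the product should lie high above the reactant and that the bridged saddle point should lie above that again, so a very costly step was expected. From such a climb the forecaster inferred that the transition state should look like the product, with H6 moved over for the greater part. The forecaster thought that C6-H6 would give way while C3-H6 was still being made. It reasoned that one migrating hydrogen would leave room for no intermediate and no second event.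

Now the path itself, with two conventions up front. For the energies, energies are given in electronic energy at B3LYP-D3(BJ)/def2-SVP in the gas phase, unless something else is named, and a barrier is counted from the minimum at the reactant end of the path. For the bonds, the bond orders are of Wiberg's kind, in the IAO basis.

Look at where H6 stands at the beginning of the stretch: 4% into the stretch of the path in which the bonds change, the electronic energy at B3LYP-D3(BJ)/def2-SVP in the gas phase stands at 51.4 kcal/mol above the minimum at the reactant end of the path; C3-H6 is 1.74 Å long (bond order 0.05), C6-H6 is 1.14 Å long (0.88).

The next thing to look at is the top of the profile and how H6 is shared between the two carbons there. For that point the calculation gives the following: 64% into that stretch the energy stands at 88.4 kcal/mol; C3-H6 is 1.18 Å long (bond order 0.66), C6-H6 is 1.56 Å long (0.22).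

How high is the step, then? The calculation gives an 88.4 kcal/mol barrier in electronic energy above the minimum at the reactant end of the path at B3LYP-D3(BJ)/def2-SVP in the gas phase. Single points on the same geometries give an 86.0 kcal/mol barrier in electronic energy above the minimum at the reactant end of the path at ωB97M-V/def2-TZVP//B3LYP-D3(BJ)/def2-SVP in the gas phase. On the height, the blind forecast of 78.0 kcal/mol for the barrier in electronic energy above the minimum at the reactant end of the path at B3LYP-D3(BJ)/def2-SVP in the gas phase came out 10.4 kcal/mol too low.

On where the saddle point lies, the blind forecast that the transition state would be late holds: judged by how far the bond changes have come, the transition state is late. On the course of the path, the forecast that the path would run in one stage holds: along the path the bonds change in one stage. On the sequence of the two bonds to H6, the forecast that C6-H6 would change before C3-H6 along the path stays open: the calculation does not settle it.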